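Take this step with me: `COC(=O)C[S@:9](=[O:6])[S:2][CH3:4]>>COC(=O)C[S:9][OH:6].[S:2]=[CH2:4]`. Read the drawing before anything else. S9 is the sulfinyl sulfur. It carries O6 as a doubly bonded oxygen, a methylene group that leads on to the ester group, and S2. S2 in turn carries one further group, a methyl group made of C4 and its hydrogens, and H4 is one of those hydrogens. You can read the other side of the arrow as well: `COC(=O)C[S:9][OH:6]` holds S9, O6 and H4 in a chain, with the ester group still in place, and `[CH2:4]=[S:2]` holds S2 and C4 joined by a double bond.

The step drawn here, read from left to right, is a syn elimination of a thiosulfinate over five centres, giving a thiocarbonyl compound and a sulfenic acid.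

Now count what must change. H4 moves from C4 to O6, so H4-O6 forms and H4-C4 breaks. S2-S9 breaks as well. C4-S2 rises to a double bond, and S9-O6 drops to a single bond. Note the atoms involved: H4, O6, S9, S2 and C4 form a ring of five atoms at the transition state. Two matters stay open here, the place of the transition state and the order in which the bonds change, and we take each up as the path reaches it.

Before we walk along the path, two conventions. Bond orders are Wiberg bond orders in the IAO basis and charges are IAO charges. Energies are given in electronic energy at B3LYP-D3(BJ)/def2-SVP in the gas phase and a barrier is counted from the minimum at the reactant end of the path, unless something else is named.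

Keep your eye on H4, on O6 and on S2-S9. In the calculation, 3% into the stretch of the path in which the bonds change, the electronic energy at B3LYP-D3(BJ)/def2-SVP in the gas phase stands at 2.3 kcal/mol above the minimum at the reactant end of the path; H4-O6 is 1.87 Å long (bond order 0.07), H4-C4 is 1.11 Å long (0.88), S2-S9 is 2.39 Å long (0.67).

Where does the transition state lie on the way from reactant to product? The transition state comes at 45% of the stretch of the path in which the bonds change. The computed climb to that point is a barrier of 15.5 kcal/mol in electronic energy above the minimum at the reactant end of the path at B3LYP-D3(BJ)/def2-SVP in the gas phase. Beside it, the calculation also offers a barrier of 26.0 kcal/mol in electronic energy above the minimum at the reactant end of the path at ωB97M-V/def2-TZVP//B3LYP-D3(BJ)/def2-SVP in the gas phase.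

How far have the three forming and breaking bonds come there? At the transition state the three forming and breaking bonds stand, on average, at 54% of their change in bond order; under 40% counts as early and over 60% as late, so it is central; the per cent of the stretch measures something else, the place on the way.

In what order do H4-C4 and H4-O6 change, one after the other or together? Along the path H4-C4 and H4-O6 change together. And how does S2-S9 stand against H4-O6 at the transition state? H4-O6 and S2-S9 are about equally far along at the transition state. In this step, along the path the bonds change in one stage.

Now cross the transition state and look again at H4-O6, H4-C4 and S2-S9. On the computed path, 97% into the stretch of the path in which the bonds change, the electronic energy at B3LYP-D3(BJ)/def2-SVP in the gas phase stands at 9.0 kcal/mol above the minimum at the reactant end of the path; H4-O6 is 0.99 Å long (bond order 0.79), H4-C4 is 1.99 Å long (0.07), S2-S9 is 2.91 Å long (0.15). For the step, the calculation gives a reaction energy that comes to 8.4 kcal/mol in electronic energy between the minima at the two ends of the path at B3LYP-D3(BJ)/def2-SVP in the gas phase. Oxidised sulfur needs a larger basis than def2-SVP. On the same geometries the more reliable ωB97M-V/def2-TZVP gives this step a reaction energy of +16.4 kcal/mol.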